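Faced with `FC(F)(F)[C:1]([CH:7]=[C:9]=[O:4])=[O:3].FC[CH:10]=[O:8]>>FC[C@H:10]1[O:3][C:1](C(F)(F)F)=[CH:7][C:9](=[O:4])[O:8]1`, the forecaster reasoned that the first place to look would be the ketene carbon C9. As drawn, from left to right, this step is a [4+2] cycloaddition of an alpha-oxoketene with a carbonyl compound to a 1,3-dioxin-4-one. Partner A is `[O:4]=[C:9]=[CH:7][C:1](=[O:3])C(F)(F)F`, which bears C1, O3, O4, C7 and C9, and partner B is `[O:8]=[CH:10]CF`, which bears O8 and C10.

Reading the drawing is simple enough. The four atoms O3, C1, C7 and C9 form a chain in partner A, and O8 and C10 are the two atoms that partner B brings to the ring. Partner A carries the trifluoromethyl group on C1, and partner B carries the fluoromethyl group on C10. Two bonds form, O3-C10 and C9-O8, and they close a six-membered ring with O3 and O8 in it. In the same step C1-C7 rises to a double bond, while O3-C1, C7-C9 and C10-O8 each drop to a single bond. O4 stays on C9 as a carbonyl oxygen.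

The forecaster reasoned that C9 would be a very hard electrophile, with two cumulated double bonds on it and the trifluoromethyl group draining the acyl unit. It reasoned that the aldehyde oxygen O8 would be the best nucleophile present. The forecaster expected C9-O8 to be well advanced at the transition state. The forecaster expected O3-C10 to stay long there because the carbonyl oxygen O3 would be a weak nucleophile. The forecaster judged that the ketene would be highly reactive and that closing the stable ring should be strongly downhill. It reasoned that the trifluoromethyl group would raise the electrophilicity further and that this should help keep the barrier down. The forecaster expected an early transition state because the step should run strongly downhill and O3-C10 should be barely begun.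

Now to the calculation, which locates a saddle point with a single imaginary frequency of 140i cm-1. In that motion, of the stretching of the two forming bonds in the imaginary mode, C9-O8 makes up 68%. How far apart are the reacting atoms at this point? Starting at the ketene carbon, the optimised structure has C9-O8 at 2.04 Å at the transition state. The forecast of 1.75 Å for C9-O8 was 0.29 Å too short. The other new bond comes out with O3-C10 at 2.23 Å. The forecast of 2.30 Å for O3-C10 was 0.07 Å too long, which counts as a hit. The finished ring carries C9-O8 at 1.38 Å at the product end of the path and O3-C10 at 1.43 Å.

Next comes the energy. Energies are given in electronic energy at ωB97M-V/def2-TZVP//B3LYP-D3(BJ)/def2-SVP in the gas phase, unless something else is named, and a barrier is counted from the separated molecules. What does it cost each partner to get into shape? Partner A needs 12.1 kcal/mol of electronic energy to distort partner A into its transition-state shape at B3LYP-D3(BJ)/def2-SVP in the gas phase. Partner B needs 1.4 kcal/mol of electronic energy to distort partner B into its transition-state shape at B3LYP-D3(BJ)/def2-SVP in the gas phase. Set beside these stands an electronic interaction energy of -17.2 kcal/mol between the two distorted partners at the transition state at B3LYP-D3(BJ)/def2-SVP in the gas phase. The whole step comes with a reaction energy of -31.5 kcal/mol in electronic energy between the separate, relaxed molecules of the two sides at ωB97M-V/def2-TZVP//B3LYP-D3(BJ)/def2-SVP in the gas phase. For the climb itself the computed answer is a barrier in electronic energy above the separated molecules at ωB97M-V/def2-TZVP//B3LYP-D3(BJ)/def2-SVP in the gas phase that comes to 2.3 kcal/mol. The blind forecast of 12.0 kcal/mol for the barrier in electronic energy above the separated molecules at ωB97M-V/def2-TZVP//B3LYP-D3(BJ)/def2-SVP in the gas phase was 9.7 kcal/mol too high.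

Then the orbitals of the two partners. Partner A has the HOMO of partner A at -7.9 eV at B3LYP-D3(BJ)/def2-SVP and the LUMO of partner A at -2.3 eV at B3LYP-D3(BJ)/def2-SVP. Partner B has the HOMO of partner B at -7.5 eV at B3LYP-D3(BJ)/def2-SVP and the LUMO of partner B at -1.3 eV at B3LYP-D3(BJ)/def2-SVP. The gap from the HOMO of partner B to the LUMO of partner A at B3LYP-D3(BJ)/def2-SVP, 5.2 eV, is smaller than the gap from the HOMO of partner A to the LUMO of partner B at B3LYP-D3(BJ)/def2-SVP, 6.6 eV.

Which way does charge go, and how far have the bonds come? The bond orders are of Wiberg's kind, in the IAO basis and the charges are IAO charges, at B3LYP-D3(BJ)/def2-SVP. Between the partners the picture is plain: partner A has taken up 0.09 e of charge at the transition state, and partner B has given up 0.09 e of charge at the transition state. Along the old framework the saddle point has C1-C7 with a bond order of 1.23 at the transition state, O3-C1 with a bond order of 1.65 and C7-C9 with a bond order of 1.42. The carbonyl of partner B stands with C10-O8 with a bond order of 1.72. The two new bonds show C9-O8 with a bond order of 0.24 and O3-C10 with a bond order of 0.14. C9-O8 stands at 24% of its change in bond order, and O3-C10 stands at 14% of its change in bond order. On average the two forming bonds stand at 19% of their change in bond order. The blind forecast that the transition state would be early holds: the saddle point is early.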